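The forecaster thought at once of an ethyl group hopping from a ring nitrogen to the carbon next door. The structures say as much when read plainly. The reactant is `C[CH2:5][n:1]1[cH:2][n:8][cH:6][cH:7]1`, a five-membered ring with two nitrogens, and the ethyl group hangs on N1 through its methylene carbon C5. The product is `C[CH2:5][C@@H:7]1[CH:6]=[N:8][CH:2]=[N:1]1`, in which that same methylene carbon sits on C7, the ring carbon bonded to N1. So C5-N1 breaks and C5-C7 forms, and the three reacting atoms C5, N1 and C7 make a three-membered ring at the transition state. In the product C7 carries four single bonds and is a stereocentre, and the ring is drawn with two carbon-nitrogen double bonds.

The forecaster reasoned that the product should lie above the reactant in enthalpy, because the ring would give up its delocalised sextet while the bond that is lost and the bond that is made were thought to be of like strength. The forecaster argued, mistakenly, that a thermal shift of an alkyl group in a neutral, closed-shell molecule would find no helpful orbital arrangement; in fact a suprafacial sigmatropic shift around this ring is thermally allowed. It reasoned that the migrating carbon would be only partly bonded to both ring atoms at the top, and that the ring electrons would have to reorganise at the same moment. The forecaster judged that the neighbours would offer small help only: the methyl group on C5, the lone pair on N8 and the polarisable ring. From all this it expected a very tall barrier, standing clearly above the reaction enthalpy.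

On the look of the transition state, the forecaster reasoned that an uphill step should have a saddle point like the product. It pictured the new carbon-carbon bond as largely made and the carbon-nitrogen bond as well stretched, and it expected C7 to be turning pyramidal. It therefore guessed a late transition state.

The energies at B97-D3/def2-mSVP are enthalpies in the gas phase, each side as the set optimised it: the energies and the saddle point come from the data set of Grambow, Pattanaik and Green, which checked that the motion of the imaginary mode fits the bonds that change and reports no path followed down from the saddle point. Ours, at B3LYP-D3(BJ)/def2-SVP on the set's geometries, are the bond orders (Wiberg, IAO basis), the IAO charges and any energy named at that level.

The geometry comes before the energies. In the reactant the calculation gives a C5-N1 distance of 1.46 Å in the reactant. At the saddle point the bridging carbon has C5-C7 at 2.09 Å and C5-N1 at 2.02 Å at the transition state. The product shows a C5-C7 distance of 1.55 Å in the product. The vibrational analysis of the saddle point gives a single imaginary frequency of 617i cm-1.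

The bond orders say how much bonding C5 keeps to each ring atom in that three-membered arrangement. The calculation gives a C5-C7 bond order of 0.37 at the transition state and a C5-N1 bond order of 0.40. On how far each has come: C5-C7 has made 38% of its change in bond order, and C5-N1 has made 59% of its change in bond order. On the pair as a whole: the two forming and breaking bonds have made 49% of their change in bond order on average.

The other four ring bonds are worth a look as well. Around the ring the calculation finds an N1-C2 bond order of 1.41, a C7-C6 bond order of 1.42 and a C6-N8 bond order of 1.41. The remaining one shows an N8-C2 bond order of 1.42.

The charges tell where the electrons sit. For the nitrogen that gives up the ethyl group the calculation has -0.08 e on N1 in the reactant and -0.28 e on N1 at the transition state. The migrating carbon carries -0.13 e on C5 in the reactant and -0.10 e on C5 at the transition state.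

Now the energies. For the forward step the calculation gives a barrier above the reactant that comes to 57.4 kcal/mol. Between the two sides it gives a reaction energy that comes to 14.0 kcal/mol. For the way back it gives a 43.4 kcal/mol reverse barrier above the product.

That leaves the verdicts, item by item. On the barrier: the blind forecast of 67.0 kcal/mol for the barrier was 9.6 kcal/mol too high. On the position of the saddle point: the blind forecast that the transition state would be late does not hold: the saddle point is central. On the forming bond: the blind forecast of 2.05 Å for C5-C7 at the transition state was 0.04 Å too short, which counts as a hit. On the breaking bond: the forecast of 1.95 Å for C5-N1 was 0.07 Å too short, which counts as a hit.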